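`C/[N:9]=[CH:5]/[O:8][CH:7]=O>>C[N:9]([CH:5]=[O:8])[CH:7]=O`

`C/[N:9]=[CH:5]/[O:8][C:7](=O)CC#N>>C[N:9]([CH:5]=[O:8])[C:7](=O)CC#N`

Read from left to right, both reactions drawn here are of one class: each is a Mumm rearrangement.

The two structures differ at one position: C7 bears a hydrogen atom in the hydrogen member and a cyanomethyl group in the cyanomethyl member. That group sits directly on an atom that gains one bond and loses another. Each reactant is an open chain. A methyl group stands on N9, N9 is double-bonded to C5, C5 carries one hydrogen and is joined through O8 to C7, and C7 is a carbonyl carbon. In both reactions N9-C7 forms and O8-C7 breaks. C5-N9 drops to a single bond, and C5-O8 rises to a double bond. Each product is an imide in which N9 bears the methyl group and two carbonyl carbons, C5 and C7. C5 is a formyl carbon with O8 as its oxygen in both products; C7 is a second formyl carbon in the hydrogen member and the carbonyl carbon of a cyanoacetyl group in the cyanomethyl member.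

Every barrier below is computed at B3LYP-D3(BJ)/def2-SVP in the gas phase; gaps of 1.0 kcal/mol or less are left uncalled; the geometries come from B3LYP-D3(BJ)/def2-SVP for both kinds of energy, the harmonic frequencies from the same level; both members' barriers are counted from the reactant at its lowest located minimum; a free energy here means 298.15 K and an ideal gas at 1 atm for every molecule. In electronic energy the barrier is 22.8 kcal/mol for the hydrogen member and 19.1 kcal/mol for the cyanomethyl member; the cyanomethyl member's is the lower by 3.7 kcal/mol. The hydrogen member's barrier stands at 22.7 kcal/mol and the cyanomethyl member's at 18.8 kcal/mol in free energy: the two lie 3.9 kcal/mol apart, and the cyanomethyl member has the lower barrier. Going from electronic energy to free energy, the barrier of the hydrogen member moves by -0.1 kcal/mol, that of the cyanomethyl member by -0.3 kcal/mol; the cyanomethyl member's barrier less the hydrogen member's makes a gap of -3.7 kcal/mol before the change and of -3.9 kcal/mol after, a move of 0.2 kcal/mol. With 136 pairs of 109 reactions of this class counted, the same change of the kind of energy moves a barrier by 0.2 kcal/mol in the median and a pair's gap by 0.3 kcal/mol, sizes without sign; eight of ten gaps move by 0.6 kcal/mol or less; 70 of the pairs have a gap that is called in electronic energy: in free energy the order is kept in 66 of these, turned round in none and too close to call in 4; this pair is among those counted. Should a further pair of this class come up, the gap in electronic energy carries over to free energy as it is, within 0.6 kcal/mol in eight cases of ten; a barrier's own median move, 0.2 kcal/mol, does not exceed a gap's 0.3 kcal/mol; what is counted is what the change of the kind of energy does to a pair's gap, not the error of the harmonic treatment. This pair's own move of the gap, 0.2 kcal/mol, lies within the 0.6 kcal/mol that covers eight cases of ten; the order of the two holds, with the cyanomethyl member the lower in electronic energy as in free energy.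

How often such an estimate holds was counted on some computed cases of the class; for further cases it may hold less often.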